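What has to happen to the bonds in this step, and what barrier does it carry: `O=c1o[cH:6][cH:4][cH:9][cH:3]1.COC[CH:8]=[CH2:2]>>COC[C@H:8]1[C@H:6]2OC(=O)[C@H:3]([CH:9]=[CH:4]2)[CH2:2]1`?

As drawn, from left to right, this step is a Diels-Alder reaction of a 2-pyrone with an alkene.

Two bonds have to be made, C3-C2 and C6-C8. No bond has to be broken outright. Meanwhile C3-C9, C4-C6 and C2-C8 each drop to a single bond, and C9-C4 rises to a double bond. One partner, `O=c1[cH:3][cH:9][cH:4][cH:6]o1`, is a six-membered ring of five carbons and one oxygen, a cyclic ester whose carbonyl carbon is bonded to the ring oxygen and to C3. C6 is bonded to that ring oxygen, and C3, C9, C4 and C6 each carry one hydrogen. The other partner, `[CH2:2]=[CH:8]COC`, is a terminal alkene: C2 is a methylene end, and C8 bears one hydrogen and a methoxymethyl group. The product, `COC[C@@H:8]1[CH2:2][C@H:3]2[CH:9]=[CH:4][C@@H:6]1OC2=O`, has a new six-membered carbocycle running through C3, C9, C4, C6, C8 and C2. The ester now forms a bridge of two atoms across this carbocycle, and C3 and C6 are its bridgeheads, each with one hydrogen.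

Counted from the separated molecules: electronic energies, gas phase, geometries from B3LYP-D3(BJ)/def2-SVP throughout. -9.8 kcal/mol: by so much this step's barrier moves from B3LYP/def2-SVP, 24.0 kcal/mol, to B3LYP-D3(BJ)/def2-SVP, 14.2 kcal/mol. The class's own record, 180 steps computed alike: a median move of -12.4 kcal/mol, eight of ten from -13.5 kcal/mol to -11.0 kcal/mol: this step lies over the upper end of that span. What to allow for on a next step of this class computed alike: 1.4 kcal/mol around the barrier at B3LYP/def2-SVP with the class's median added, as in eight of ten or more of these steps. Taken as it is, this step's barrier at B3LYP/def2-SVP misses the one at B3LYP-D3(BJ)/def2-SVP by 9.8 kcal/mol; the class's median added gives a sum of 11.6 kcal/mol, 2.6 kcal/mol away: outside the allowance. This step belongs to the 180 steps counted.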